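The reaction as drawn is `CC(=O)c1ccc([C-:5]([CH:4]=[CH2:7])[N+:2]#[C:6]C)cc1>>CC(=O)c1ccc([C:5]2=[CH:4][CH2:7][C:6](C)=[N:2]2)cc1`, and the groups on its reacting atoms can be read straight off it: C5 carries a benzene ring with an acetyl group para to C5, C6 carries a methyl group, and C4 and C7 carry hydrogens alone, one on C4 and two on C7. As drawn, from left to right, this step is a 1,5-electrocyclisation of a C-vinyl nitrile ylide.

I read the reactant the way I read any drawing at the bench, atom by atom. C5 has no hydrogen and holds three neighbours: a carbon of the benzene ring, C4 and N2. It bears the formal negative charge, and N2 beside it bears the formal positive charge. N2 has two neighbours, C5 and C6, and its link to C6 is drawn as a triple bond. C4 is joined to C7 by a double bond, and C7 is a methylene end, the open tip of the vinyl group. C6 stands at the other tip of the molecule, with the methyl group as its one further neighbour. Read in order, the labelled atoms make an open chain of five: C7, C4, C5, N2, C6. Its two ends are C7 and C6.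

In the product those two ends are bonded. C6-C7 is the one new bond, and it closes a five-membered ring of four carbons and one nitrogen. C4-C7 drops to a single bond. C5-C4 rises to a double bond. The link between C6 and N2 goes from triple to double, and the bond between C5 and N2 is drawn single on both sides. C7 keeps its two hydrogens and stands in the ring as a methylene between C4 and C6. The methyl group stays on C6, and the benzene ring with its acetyl group stays on C5. The product is drawn with neither formal charge. Nothing enters or leaves, and no hydrogen moves from one atom to another. The acetyl group and the benzene ring are drawn the same on both sides, and all the change lies in the five labelled atoms.

Energies are electronic, at B3LYP-D3(BJ)/def2-SVP in the gas phase, counted from the minimum at the reactant end of the path; how far a bond has come means the share made of its change in Wiberg bond order between the path's two ends. The barrier comes to 11.7 kcal/mol, the reaction energy to -42.1 kcal/mol. The saddle point in numbers: C6-C7 2.42 Å (bond order 0.30). At the saddle point the forming bond has come 25% of its way; its class, 66 steps computed alike, has a median of 25%, with eight of ten from 24% to 25%: this step lies at the upper edge of that span, within a point of its end. Of these steps the half with a reaction energy of -42.9 kcal/mol or under has its saddle points at a median of 24%, the other half at 25%: within a point of each other: in this class the two halves do not part; this step is of the less downhill half. Three classes computed alike, in the order of their median reaction energies, each with that median and with the median of how far the bonds have come at its saddle points: this step's class, 66 steps: -42.9 kcal/mol, 25%; a Chapman rearrangement, 126 steps: -18.7 kcal/mol, 46%; a 1,3-dipolar cycloaddition of a diazo compound to a carbonyl group, 58 steps: -9.7 kcal/mol, 43%. In this step's class the bonds have come within one point of the class's median in eight of ten or more of the steps: so much to allow for on a next step of the class. With the geometries unchanged, a better level, ωB97M-V/def2-TZVP, gives this step a reaction energy of -51.7 kcal/mol. At ωB97M-V/def2-TZVP the median reaction energy for this step's class would be about -51 kcal/mol in place of -42.9 kcal/mol.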